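Which bonds have to be made and broken to carry `O=C1CC[N+:8](=[CH2:7])[N-:5]1.COC(=O)OC[C:3]#[CH:6]>>COC(=O)OC[C:3]1=[CH:6][N:5]2C(=O)CC[N:8]2[CH2:7]1` from its left side to its right?

As drawn, from left to right, this step is a 1,3-dipolar cycloaddition of an azomethine imine to an alkyne.

The left side holds two molecules. One, `[CH2:7]=[N+:8]1CCC(=O)[N-:5]1`, is a five-membered ring of N5, N8, two methylene carbons and a carbonyl carbon, with N5 and N8 bonded to each other. N8 carries the formal positive charge and a double bond to C7, a methylene carbon outside the ring. N5 carries the formal negative charge and is bonded to the carbonyl carbon. The other molecule, `[CH:6]#[C:3]COC(=O)OC`, has a triple bond between C3 and C6. C6 stands at the end of the chain and bears one hydrogen, while C3 bears a methylene carbon whose oxygen belongs to a methyl carbonate group.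

The right side holds one molecule, `COC(=O)OC[C:3]1=[CH:6][N:5]2C(=O)CC[N:8]2[CH2:7]1`. Its new bonds are C7-C3 and N5-C6. C7-N8 drops to a single bond, and C3-C6 goes from a triple to a double bond. C7 is joined to the alkyne carbon that bears the substituent, and N5 to the alkyne carbon that bears the hydrogen. The atoms C3, C6, N5, N8 and C7 make up a further five-membered ring, which shares N5 and N8 with the original ring. The product is drawn with no formal charges.

A reaction energy is the difference between the separate, relaxed molecules of the two sides; the comparison is of electronic energies in the gas phase; the two levels differ in how the energy is computed, not in the structures: the geometries are those of B3LYP-D3(BJ)/def2-SVP.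

At M06-2X/def2-TZVP this step's reaction energy is -58.5 kcal/mol; at ωB97M-V/def2-TZVP it is -61.8 kcal/mol; the shift is -3.3 kcal/mol.

Among the 448 steps counted for this class, the shift has a median of -3.5 kcal/mol, eight of ten from -4.1 kcal/mol to -2.6 kcal/mol; among those counted, this step lies inside that span.

As to a further step of the class, the reaction energy at ωB97M-V/def2-TZVP is estimated as the one at M06-2X/def2-TZVP less 3.5 kcal/mol, give or take 0.9 kcal/mol, as far as that span reaches from the median; it is the shift's spread that the margin measures: how near either level comes to the true value is another matter.

This step by the rule: -58.5 kcal/mol less 3.5 kcal/mol comes to -62.0 kcal/mol; the calculation at ωB97M-V/def2-TZVP has -61.8 kcal/mol, a gap of 0.2 kcal/mol, inside the margin; the rule aside, 3.3 kcal/mol separates the value at M06-2X/def2-TZVP from the value at ωB97M-V/def2-TZVP.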